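The alkene partner `COC(=O)[C:2](CO)=[CH2:8]` carries an ester group and a hydroxymethyl group on C2, while its other alkene carbon, C8, is a methylene end with hydrogens alone. Both substituents therefore stand on one carbon, and that carbon bears no hydrogen. The other partner, the nitrile ylide `[CH:9]#[N+:6][CH2-:7]`, is a chain of three heavy atoms: C9, a carbon with one hydrogen, is triply bonded to N6, and N6 is singly bonded to C7, a methylene carbon. As drawn, N6 bears a formal positive charge and C7 a formal negative charge. The two ends of this chain are C9 and C7, and the two ends of the alkene are C8 and C2. The product as drawn is `COC(=O)[C@@:2]1(CO)[CH2:7][N:6]=[CH:9][CH2:8]1`. Read atom by atom, it has C9 bonded to C8 and C7 bonded to C2, so a five-membered ring closes through C2, C7, N6, C9 and C8. Two bonds form, C9-C8 and C7-C2, and no bond breaks. C8-C2 drops to a single bond. In the ring, the nitrogen and the methine carbon share a double bond, where the ylide has a triple bond, and the drawn product carries no formal charge. C2 ends with four carbon neighbours: C7, C8, the ester carbon and the hydroxymethyl carbon. It is the one stereocentre as drawn. The ester group and the hydroxymethyl group stay on C2, outside the ring, and nothing in them changes as drawn. Every atom of both partners appears in the product, so the step is an addition with nothing lost. The calculation describes the ester carbonyl group as s-trans to the reacting C8-C2 double bond at the transition state. How high is the barrier to joining the two partners?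

Energies are electronic, at B3LYP-D3(BJ)/def2-SVP; the barrier is counted from the complex of the two partners; each number in a solvent rests on single points at the gas-phase geometries and is set against the gas phase; 0.5 kcal/mol or less counts as about the same. The calculation finds for this step a barrier of 3.3 kcal/mol in the gas phase. For acetonitrile, the conductor-like model lowers the barrier by 0.1 kcal/mol; SMD raises it by 0.3 kcal/mol: both count as about the same as in the gas phase. For toluene, the conductor-like model leaves the barrier unchanged to the tenth of a kcal/mol; SMD raises it by 0.1 kcal/mol: both count as about the same as in the gas phase. In the conductor-like model the barrier comes out about the same in acetonitrile and in toluene: 0.1 kcal/mol apart. Charges are IAO charges. The labelled atoms are C2 and C8 of the alkene and C7, N6 and C9 of the ylide, and at them C9-C8 and C7-C2 form and C8-C2 drops to a single bond. At the transition state the labelled atoms bear 0.12 e less charge, signs aside, than at the reactant end of the path. In every 100 steps computed alike whose labelled atoms bear over 0.10 e less charge, signs aside, at the transition state, acetonitrile in the conductor-like model lowers the barrier in 30, raises it in 35 and leaves it about the same in 35: this step belongs to the 35 with about the same barrier; in SMD acetonitrile leaves this step's barrier about the same.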